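`C[C:1]#[N+:9][O-:3].COc1ccc(C[C:7]#[CH:8])cc1`

The ring in which the bonds change holds five atoms: C1, N9 and O3 of `CC#[N+][O-]`, and C7 and C8 of `C#CCc1ccc(OC)cc1`. With labels on the reacting atoms, the reaction as drawn is `C[C:1]#[N+:9][O-:3].COc1ccc(C[C:7]#[CH:8])cc1>>COc1ccc(C[c:7]2[c:1](C)[n:9][o:3][cH:8]2)cc1`. The step drawn here, read from left to right, is a 1,3-dipolar cycloaddition of a nitrile oxide to an alkyne.

The three-atom unit carries a methyl group on C1; C1 is triple-bonded to N9, N9 bears a formal positive charge, and O3, bonded to N9, bears a formal negative charge. The other reactant is a terminal alkyne: C7 and C8 share a triple bond, C8 carries a hydrogen, and C7 carries a methylene group that links it to a benzene ring with a methoxy group para to that link. In the product, the five atoms are closed into a ring, with C7 bonded to C1 and C8 bonded to O3. Two bonds form, C1-C7 and O3-C8. C1 keeps its methyl group, C7 keeps its methylene group, and C8 keeps its hydrogen. The formal charges on N9 and O3 are absent from the product as drawn. N9 stays bonded to both C1 and O3, and C7 stays bonded to C8, so the ring runs C1, N9, O3, C8, C7.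

The account of the path needs a convention for its energies: barriers are counted from the complex of the two partners; unless something else is named they are given in electronic energy, in the gas phase, at B3LYP-D3(BJ)/def2-SVP. For the progress of a bond, by bond order is meant the Wiberg bond order in the IAO basis, by charge the IAO charge. Along the path, the pairs to watch are C1 with C7 and O3 with C8.

Where does the transition state lie? The transition state lies at 26% of the stretch of the path in which the bonds change. The distances to read are those between C1 and C7 and between O3 and C8. At 25% of the stretch of the path in which the bonds change the electronic energy at B3LYP-D3(BJ)/def2-SVP in the gas phase is 18.3 kcal/mol above the complex of the two partners, with C1-C7 at 2.27 Å (bond order 0.25), O3-C8 at 2.27 Å (0.22).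

How high is the barrier that the two partners have to pass? The calculation gives a barrier in electronic energy above the complex of the two partners at B3LYP-D3(BJ)/def2-SVP in the gas phase that comes to 18.3 kcal/mol. Beside it stands a barrier in electronic energy above the complex of the two partners at ωB97M-V/def2-TZVP//B3LYP-D3(BJ)/def2-SVP in the gas phase that comes to 21.2 kcal/mol.

How far have the two new bonds come at the transition state? The two forming bonds have made 21% of their change in bond order at the transition state, on average: by that measure (under 40% early, over 60% late) it is early; where it lies on the way, in per cent of the stretch, is another measure. The path has a single stage.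

Then the eye returns to C1, C7, O3 and C8: at 49% of the stretch of the path in which the bonds change the electronic energy at B3LYP-D3(BJ)/def2-SVP in the gas phase is 8.3 kcal/mol above the complex of the two partners, with C1-C7 at 1.96 Å (bond order 0.62), O3-C8 at 2.05 Å (0.51). At 49% of that stretch the path is not yet at its end: the energy there lies 81.5 kcal/mol above the minimum at the product end of the path. Over the whole path the calculation gives a -73.2 kcal/mol reaction energy in electronic energy between the minima at the two ends of the path at B3LYP-D3(BJ)/def2-SVP in the gas phase.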